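Seeing `C/[N:6]=[C:5](C)/[CH:9]=[C:7](/Cl)[CH3:1]>>C[NH:6]/[C:5](C)=[CH:9]\[C:7](Cl)=[CH2:1]`, the forecaster thought of a hydrogen that travels inside one molecule. What do the structures themselves say before anyone guesses at them? On the left, H1 sits on the methyl carbon C1, and C1 hangs on C7, the carbon that bears chlorine. C7 is double bonded to C9, C9 is joined to C5, and C5 carries a methyl group and a double bond to N6, which carries a methyl group of its own. On the right, the former H1 sits on N6. H1-C1 breaks and H1-N6 forms. C1-C7 and C9-C5 each rise to a double bond, while C7-C9 and C5-N6 each drop to a single bond.

The step drawn here, read from left to right, is a [1,5] sigmatropic shift of hydrogen from a methyl group, cis to the imine carbon and facing the lone pair of nitrogen, to the nitrogen of a 1-azadiene, giving a dienamine.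

What would somebody with only these drawings make of the height of this step? The forecaster assumed that an all-carbon chain would make a slow shift. It reasoned that nitrogen would take up hydrogen better than carbon, and that the lone pair in the product would stay conjugated with the diene. It also thought that the chlorine-bearing alkene would make the departing hydrogen slightly more acidic. The forecaster expected the imine to be a little more stable than the dienamine, and that was thought to work the other way. The forecaster concluded that the barrier should lie somewhat below that of the all-carbon case.

And the transition state? The forecaster pictured H1 roughly midway between C1 and N6. It reasoned that a product not strongly downhill should give a nearly symmetric geometry. It guessed a length for each of the two bonds to H1, and it expected both to exceed normal single-bond values. The forecaster concluded that the transition state would be central.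

The sceptic's first demand is a height, and a height needs a convention. Unless something else is named, barriers are counted from the minimum at the reactant end of the path and given in electronic energy, in the gas phase, at ωB97M-V/def2-TZVP//B3LYP-D3(BJ)/def2-SVP. How much does the answer depend on the method chosen? One set of structures, the saddle point and the minima on both sides as optimised at B3LYP-D3(BJ)/def2-SVP, gives a barrier in electronic energy above the minimum at the reactant end of the path in the gas phase of 22.2 kcal/mol at B3LYP-D3(BJ)/def2-SVP, 23.6 kcal/mol at B3LYP-D3(BJ)/def2-TZVP, 21.4 kcal/mol at PBE0-D3(BJ)/def2-TZVP, 23.6 kcal/mol at ωB97X-D/def2-SVP and 26.0 kcal/mol at ωB97M-V/def2-TZVP. The blind forecast of 32.0 kcal/mol for the barrier in electronic energy above the minimum at the reactant end of the path at ωB97M-V/def2-TZVP//B3LYP-D3(BJ)/def2-SVP in the gas phase was 6.0 kcal/mol too high.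

Does a surrounding medium move that height at all? One continuum test says this: at B3LYP-D3(BJ)/def2-SVP, in electronic energy, the SMD (solvation model based on density) continuum model of acetonitrile in place of the gas phase moves the barrier, counted from the reactant at its lowest located minimum, by 0.2 kcal/mol: the two values count as about the same. A second test, with a very different liquid, says this: at B3LYP-D3(BJ)/def2-SVP, in electronic energy, the SMD (solvation model based on density) continuum model of toluene in place of the gas phase moves the barrier, counted from the reactant at its lowest located minimum, by 0.2 kcal/mol: the two values count as about the same.

Next, is there a true saddle point for this hydrogen motion, and what moves in it? The structure has a single imaginary frequency of 1728i cm-1. As for the motion in that mode, of the stretching of the two forming and breaking bonds in the imaginary mode, H1-N6 makes up 52%.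

Where, then, does H1 stand? Begin at the carbon it leaves. The reactant minimum has H1-C1 at 1.10 Å at the reactant end of the path. The optimised saddle structure has H1-C1 at 1.39 Å at the transition state. The forecast of 1.40 Å for H1-C1 was 0.01 Å too long, which counts as a hit.

Now the nitrogen that receives it. The dienamine holds H1-N6 at 1.02 Å at the product end of the path, and the saddle structure holds H1-N6 at 1.32 Å at the transition state. The forecast of 1.33 Å for H1-N6 was 0.01 Å too long, which counts as a hit.

Lengths alone leave open how much bonding has been exchanged, so another measure has to come in. Here the bond orders are of Wiberg's kind, in the IAO basis and the charges are IAO charges, at B3LYP-D3(BJ)/def2-SVP. What do the two bonds to H1 carry at the top of the climb? The calculation assigns an H1-N6 bond order of 0.44 at the transition state and an H1-C1 bond order of 0.44.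

Has the rest of the chain moved along with them? The carbon skeleton shows a C1-C7 bond order of 1.31 and a C9-C5 bond order of 1.27, beside a C7-C9 bond order of 1.49. The link to nitrogen shows a C5-N6 bond order of 1.53.

One last thing has to be known: does the path pass through anything on the way, and how far along is its top? Along the path the bonds change in one stage. H1-N6 has made 49% of its change in bond order at the transition state, and H1-C1 has made 52% of its change in bond order. The two forming and breaking bonds have made 51% of their change in bond order on average. The blind forecast that the transition state would be central holds: the saddle point is central.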